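What exactly is "the barrier" of this step, and how high is it?

Look first at what is drawn: `O=[N+]([O-])/[CH:1]=[CH:3]/[CH:5]=[CH2:8].c1coc(C[CH:6]=[O:2])c1>>O=[N+]([O-])[C@@H:1]1[CH:3]=[CH:5][CH2:8][O:2][C@@H:6]1Cc1ccco1`. In the first molecule a nitro group sits on C1, at one end of the chain C1, C3, C5, C8, and the other end, C8, is a bare methylene. In the second molecule C6 and O2 make up an aldehyde group, and a methylene links C6 to a furan ring. C1-C6 and C8-O2 are the two new bonds, and they close a ring of six atoms. C3-C5 rises to a double bond, while C1-C3, C5-C8 and C6-O2 each drop to a single bond.

The step drawn here, read from left to right, is a hetero-Diels-Alder reaction of a diene with a heterodienophile.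

The forecaster reasoned that an aldehyde carbonyl with no Lewis acid present would be a weak partner for this diene, and that the barrier would reflect this. It expected the reaction to release energy, since two pi bonds would give way to two sigma bonds. It also reasoned that the strong carbonyl pi bond would be only partly repaid, and that the product would lose the conjugation of the nitro group with the diene.

A number needs a convention. What follows is electronic energy at ωB97M-V/def2-TZVP on geometries from B3LYP-D3(BJ)/def2-SVP in the gas phase, with each barrier counted from the separated molecules, wherever nothing else is named.

The calculation gives a 21.7 kcal/mol barrier in electronic energy above the separated molecules at ωB97M-V/def2-TZVP//B3LYP-D3(BJ)/def2-SVP in the gas phase. As to the height of the climb, the blind forecast of 27.0 kcal/mol for the barrier in electronic energy above the separated molecules at ωB97M-V/def2-TZVP//B3LYP-D3(BJ)/def2-SVP in the gas phase lies 5.3 kcal/mol over the calculated value.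

The separated molecules are one possible zero. The other is the complex that the two molecules form, the minimum at the reactant end of the path. From that complex the climb appears as a 26.6 kcal/mol barrier in electronic energy above the complex of the two partners at ωB97M-V/def2-TZVP//B3LYP-D3(BJ)/def2-SVP in the gas phase.

The two zeros can also be set side by side with the method that made the geometries. Counted from the complex of the two partners the barrier in electronic energy at B3LYP-D3(BJ)/def2-SVP in the gas phase is 7.2 kcal/mol higher than counted from the separated molecules. The depth of the complex is no sharp number here: in a double-zeta basis close partners borrow each other's basis functions, and that lowers both the complex and the transition state by a few kcal/mol against the separated molecules.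

Now hold the structures still and change only the method. With the saddle point and the minima on both sides kept as optimised at B3LYP-D3(BJ)/def2-SVP, the barrier in electronic energy above the separated molecules in the gas phase comes to 15.5 kcal/mol at B3LYP-D3(BJ)/def2-SVP, 15.1 kcal/mol at B3LYP-D3(BJ)/6-31G(d), 21.7 kcal/mol at ωB97X-D/6-311+G(d,p) and 21.7 kcal/mol at ωB97M-V/def2-TZVP. Each alternative can then be set against the geometry's own method. Set against B3LYP-D3(BJ)/def2-SVP, B3LYP-D3(BJ)/6-31G(d)//B3LYP-D3(BJ)/def2-SVP moves the barrier, counted from the separated molecules, by 0.4 kcal/mol: the two values count as about the same; both barriers are in electronic energy in the gas phase. Set against B3LYP-D3(BJ)/def2-SVP, ωB97X-D/6-311+G(d,p)//B3LYP-D3(BJ)/def2-SVP raises the barrier, counted from the separated molecules, by 6.2 kcal/mol; both barriers are in electronic energy in the gas phase.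

Last, the surroundings can be changed. At B3LYP-D3(BJ)/def2-SVP, in electronic energy, a conductor-like polarizable continuum model of toluene in place of the gas phase raises the barrier, counted from the separated molecules, by 1.4 kcal/mol. At B3LYP-D3(BJ)/def2-SVP, in electronic energy, the SMD (solvation model based on density) continuum model of toluene in place of the gas phase raises the barrier, counted from the separated molecules, by 1.9 kcal/mol. At B3LYP-D3(BJ)/def2-SVP, in electronic energy, a conductor-like polarizable continuum model of acetonitrile in place of the gas phase raises the barrier, counted from the separated molecules, by 2.6 kcal/mol. At B3LYP-D3(BJ)/def2-SVP, in electronic energy, the SMD (solvation model based on density) continuum model of acetonitrile in place of the gas phase raises the barrier, counted from the separated molecules, by 2.4 kcal/mol.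

That leaves the place where the step leads. The step delivers a reaction energy that comes to -28.7 kcal/mol in electronic energy between the separate, relaxed molecules of the two sides at ωB97M-V/def2-TZVP//B3LYP-D3(BJ)/def2-SVP in the gas phase. The blind forecast of -18.0 kcal/mol for the reaction energy in electronic energy between the separate, relaxed molecules of the two sides at ωB97M-V/def2-TZVP//B3LYP-D3(BJ)/def2-SVP in the gas phase lies 10.7 kcal/mol over the calculated value. The path shows a reaction energy that comes to -21.1 kcal/mol in electronic energy between the minima at the two ends of the path at ωB97M-V/def2-TZVP//B3LYP-D3(BJ)/def2-SVP in the gas phase. The geometry's own method yields a reaction energy that comes to -18.0 kcal/mol in electronic energy between the minima at the two ends of the path at B3LYP-D3(BJ)/def2-SVP in the gas phase.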